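Let us begin with what is drawn on the board. In `C/[N+:6]([CH2-:2])=[CH:7]\[C:5](C)=O` the carbon C2 is a methylene end with a formal negative charge, bonded to N6. N6 carries a methyl group and a formal positive charge, and it is double-bonded to C7. C7 holds one hydrogen and an acetyl group, attached through C5. The two outer carbons of this unit are therefore different: C2 bears only hydrogens, and C7 bears the acetyl group. In `Cl[C:1]#[CH:8]` a triple bond joins C1 and C8, with a chlorine on C1 and a hydrogen on C8. Here too, one end is substituted and the other is not.

Now we bring the two molecules face to face on the board and write one outcome: `C/[N+:6]([CH2-:2])=[CH:7]\[C:5](C)=O.Cl[C:1]#[CH:8]>>C[N:6]1[CH2:2][CH:8]=[C:1](Cl)[C@@H:7]1[C:5](C)=O`. C7 bonds to C1, C2 bonds to C8, and a ring closes. Each drawn product is a ring of five atoms, one of them nitrogen, with a chlorine on its double bond. The chloroalkyne can also be drawn the other way round: `C/[N+:6]([CH2-:2])=[CH:7]\[C:5](C)=O.Cl[C:1]#[CH:8]>>C[N:6]1[CH2:2][C:1](Cl)=[CH:8][C@@H:7]1[C:5](C)=O`. There C7-C8 and C2-C1 form.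

We now have a fork from one pair of starting structures, and we name the branches by what meets what. The substituted carbon at substituted carbon path joins C7 to C1 and leads to `C[C:5](=O)[C@H:7]1[C:1](Cl)=[CH:8][CH2:2][N:6]1C`. The substituted carbon at unsubstituted carbon path joins C7 to C8 and leads to `CC(=O)[C@H]1C=C(Cl)CN1C`. Two bonds form on each branch. How close are the new partners at each transition state? How high does each transition state stand? Do the two branches part on either count?

We fix one convention for what comes next: charges are IAO charges and bond orders are Wiberg bond orders in the IAO basis, at B3LYP-D3(BJ)/def2-SVP. The carbonyl group on C7 stands s-cis at both transition states. In the calculation, the saddle point shows 2.55 Å for C7-C1 and 2.40 Å for C2-C8 at the transition state of the substituted carbon at substituted carbon path. The optimised structure on the other branch has 2.58 Å for C7-C8 and 2.34 Å for C2-C1 at the transition state of the substituted carbon at unsubstituted carbon path.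

How high do these two saddle points stand above the starting molecules? The level is ωB97M-V/def2-TZVP//B3LYP-D3(BJ)/def2-SVP in the gas phase, the energies are given in electronic energy and a barrier is counted from the separated molecules, unless something else is named. The calculation sets the two heights side by side: the barrier in electronic energy above the separated molecules at ωB97M-V/def2-TZVP//B3LYP-D3(BJ)/def2-SVP in the gas phase on the substituted carbon at substituted carbon path, 4.5 kcal/mol, and that on the substituted carbon at unsubstituted carbon path, 4.3 kcal/mol, are about the same. Put as a gap, the barrier in electronic energy above the separated molecules at ωB97M-V/def2-TZVP//B3LYP-D3(BJ)/def2-SVP in the gas phase of the substituted carbon at unsubstituted carbon path and that of the substituted carbon at substituted carbon path lie 0.2 kcal/mol apart, which counts as about the same. That brings us to the verdict on the board: the substituted carbon at unsubstituted carbon path and the substituted carbon at substituted carbon path lie too close to name a winner.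

Now the saddle points themselves, one question at a time. Which of the two new bonds is the closer one on each branch? C2-C8 at the transition state of the substituted carbon at substituted carbon path, 2.40 Å, is shorter than C7-C1, 2.55 Å. Counted as progress of the bonds, at the transition state of the substituted carbon at substituted carbon path, C2-C8 and C7-C1 are about equally far along. On the other branch, C2-C1 at the transition state of the substituted carbon at unsubstituted carbon path, 2.34 Å, is shorter than C7-C8, 2.58 Å. Where do the saddle points stand along the reaction as a whole? The transition state is early in both paths.

Charges next, starting with the atoms of the ylide: the two paths are about the same in the charge on C7 and the charge on C2, all at the transition state. On the chloroalkyne side the calculation has C1 with a charge of -0.14 e at the transition state of the substituted carbon at substituted carbon path and C8 with a charge of -0.26 e. The other branch has C8 with a charge of -0.25 e at the transition state of the substituted carbon at unsubstituted carbon path and C1 with a charge of -0.14 e.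

What of the two product rings? The reaction energy in electronic energy between the separate, relaxed molecules of the two sides at ωB97M-V/def2-TZVP//B3LYP-D3(BJ)/def2-SVP in the gas phase on the substituted carbon at substituted carbon path, -80.2 kcal/mol, is higher than that on the substituted carbon at unsubstituted carbon path, -82.6 kcal/mol. One more pair of barriers belongs on the board: the barrier in electronic energy above the separated molecules at B3LYP-D3(BJ)/def2-SVP in the gas phase on the substituted carbon at substituted carbon path, 1.1 kcal/mol, and that on the substituted carbon at unsubstituted carbon path, 1.5 kcal/mol, are about the same.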